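Student: What happens, bond by bond, when the ethynyl group of `C#Cc1cn[nH]c1` moves from one ring carbon to the next, and how high is the climb?

Tutor: Start with what the drawing shows. The labelled reactant is `C#[C:2][c:7]1c[nH:4][n:8][cH:1]1`. The ring has five atoms, two of them nitrogen. C7 is a ring carbon and carries the ethynyl group through the alkyne carbon C2. Its ring neighbour C1 carries a hydrogen and is bonded to N8, the nitrogen that has no hydrogen. N8 in turn is bonded to N4, which holds the N-H bond. In the product, `C#[C:2][C@H:1]1[N-:8][NH:4]C=[C+:7]1`, the ethynyl group sits on C1, which now has four single bonds. C7 is drawn with a formal positive charge and N8 with a formal negative charge. The ring stays closed. Two bonds change as drawn: C2-C1 forms and C2-C7 breaks. C2, C1 and C7 make up a ring of three atoms at the transition state.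

What would one expect from the structures alone? A forecaster reasoned that the product, with its separated charges and its lost cyclic conjugation, should lie very high above the reactant. The forecaster pictured C2 bridging the edge between the two ring carbons, so it expected the two bonds to change together, with neither in front. The forecaster argued that such a costly product should pull the transition state toward the product side, so a late saddle was expected. It thought that the ethynyl group would be a poor migrating group and that the negative nitrogen would give little relief, so the barrier should be very large. The forecaster expected one smooth stage with no resting place on the way.

Now walk along the path. Two conventions are needed for that. For the energies, unless something else is named, an energy here is an electronic energy at B3LYP-D3(BJ)/def2-SVP in the gas phase, and a barrier is counted from the minimum at the reactant end of the path. For the bonds, bond orders are Wiberg bond orders in the IAO basis.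

Look at the triangle on the way up, and ask how close C2 has come to C1 and how it still holds on to C7: at 26% of the stretch of the path in which the bonds change the electronic energy at B3LYP-D3(BJ)/def2-SVP in the gas phase is 78.5 kcal/mol above the minimum at the reactant end of the path, with C2-C1 at 1.81 Å (bond order 0.29), C2-C7 at 1.48 Å (1.00).

Next, look at the same two distances at the top of the path: at 67% of that stretch the energy is 104.8 kcal/mol, with C2-C1 at 1.52 Å (bond order 0.85), C2-C7 at 1.86 Å (0.38).

Which of the two bonds is in front? On the sequence, the blind forecast that the two bonds would change together along the path does not hold: along the path C2-C7 lags behind C2-C1.

Where does the top lie? On the position, the forecast that the transition state would be late holds: judged by how far the bond changes have come, the transition state is late.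

Is there any resting place between the two ends? On the shape of the path, the forecast that the path would run in one stage holds: the path runs in one stage.

How high is the climb? The calculation gives a barrier of 104.8 kcal/mol in electronic energy above the minimum at the reactant end of the path at B3LYP-D3(BJ)/def2-SVP in the gas phase. A second functional on the same geometries gives a barrier of 103.1 kcal/mol in electronic energy above the minimum at the reactant end of the path at ωB97M-V/def2-TZVP//B3LYP-D3(BJ)/def2-SVP in the gas phase. On the height, the blind forecast of 72.0 kcal/mol for the barrier in electronic energy above the minimum at the reactant end of the path at B3LYP-D3(BJ)/def2-SVP in the gas phase came out 32.8 kcal/mol too low.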